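`C/[C:2](=[CH:4]\CCCC[CH:7]=[CH2:8])[CH:5]=[CH2:6]`

We have two bonds to make, C4-C7 and C6-C8, in the step on the board: `C/[C:2](=[CH:4]\CCCC[CH:7]=[CH2:8])[CH:5]=[CH2:6]>>C[C:2]1=[CH:5][CH2:6][CH2:8][C@@H:7]2CCCC[C@H:4]21`. Nothing has to break outright: C4-C2, C5-C6 and C7-C8 each drop to a single bond, and C2-C5 rises to a double bond. As drawn, from left to right, this step is an intramolecular Diels-Alder reaction. Let us read the connections slowly. C4 and C7 are already tied through a chain of four methylene carbons, and the methyl group stays on C2. The product as drawn has two fused six-membered rings, with its one double bond between C2 and C5.

The saddle point that we work with has a trans ring fusion, and it and the minima on both sides are optimised at B3LYP-D3(BJ)/def2-SVP in gas phase. Three things are open for us. How high is the barrier at that level? What do other levels give for this saddle point? Where does the product come out relative to the reactant? Energies are given in electronic energy at B3LYP-D3(BJ)/def2-SVP in the gas phase and a barrier is counted from the reactant at its lowest located minimum, unless something else is named. The geometry's own level brings us a barrier that comes to 20.0 kcal/mol above the reactant at its lowest located minimum, in electronic energy at B3LYP-D3(BJ)/def2-SVP in the gas phase. A first single point on those structures yields a barrier that comes to 26.7 kcal/mol above the reactant at its lowest located minimum, in electronic energy at B3LYP/def2-SVP//B3LYP-D3(BJ)/def2-SVP in the gas phase. A second single point yields a barrier that comes to 23.6 kcal/mol above the reactant at its lowest located minimum, in electronic energy at ωB97X-D/def2-SVP//B3LYP-D3(BJ)/def2-SVP in the gas phase.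

Now the other end of the path, the product. Here the geometry's own level has a reaction energy that comes to -37.8 kcal/mol between the reactant and the product, each at its lowest located minimum, in electronic energy at B3LYP-D3(BJ)/def2-SVP in the gas phase. The first single point has a reaction energy that comes to -32.6 kcal/mol between the reactant and the product, each at its lowest located minimum, in electronic energy at B3LYP/def2-SVP//B3LYP-D3(BJ)/def2-SVP in the gas phase. The second single point has a reaction energy that comes to -45.7 kcal/mol between the reactant and the product, each at its lowest located minimum, in electronic energy at ωB97X-D/def2-SVP//B3LYP-D3(BJ)/def2-SVP in the gas phase.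

How large is each shift in the barrier against the geometry's own level? We take them in the same order. What is the dispersion term worth in this barrier? At B3LYP-D3(BJ)/def2-SVP, in electronic energy, the D3(BJ) dispersion term lowers the barrier, counted from the reactant at its lowest located minimum, by 6.7 kcal/mol. And for the second single point? Going from B3LYP-D3(BJ)/def2-SVP to ωB97X-D/def2-SVP//B3LYP-D3(BJ)/def2-SVP, in electronic energy in the gas phase, raises the barrier, counted from the reactant at its lowest located minimum, by 3.6 kcal/mol. Outside that comparison, ωB97M-V/def2-TZVP, which benchmarks usually find more accurate, gives this step a barrier of 26.0 kcal/mol and a reaction energy of -39.1 kcal/mol on the same geometries.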